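A: Three bonds are at stake in `C[Se@@:7](=[O:2])[C:5]1([CH:4]2CCCC2)CCC1>>C[Se:7][OH:2].C1C[C:5](=[C:4]2CCCC2)C1`: H4-O2 forms, and H4-C4 and C5-Se7 break.

As drawn, from left to right, this step is a selenoxide syn elimination.

B: Read the structures for me. What is bonded to Se7, and where does H4 start?

A: Se7 carries a methyl group, O2 and C5. C5 is a carbon of a four-membered ring, and it is joined to C4, a carbon of a five-membered ring. H4 stands on C4.

B: So O2 has to collect a hydrogen from the carbon next to the one bearing selenium?

A: Yes. H4 passes from C4 to O2, Se7 parts from C5, Se7-O2 drops to a single bond, and C4-C5 rises to a double bond.

B: What does each product keep?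

A: Se7 keeps its methyl group and O2, which now bears the former H4. The other molecule keeps both rings, linked through C4 and C5.

B: Where were the structures along this path optimised?

A: The saddle point and the minima on both sides were optimised at B3LYP-D3(BJ)/def2-SVP, and every other level is a single point on those geometries.

B: Then the open questions are these. How high is the barrier? How far does that number differ from level to level? And how do the two sides of the step stand against each other?

A: Let me fix the ground for the energies. The level is B3LYP-D3(BJ)/def2-SVP in the gas phase, the energies are given in electronic energy and a barrier is counted from the reactant at its lowest located minimum, unless something else is named.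

B: Start with the shifts. Take away the dispersion term and the level is B3LYP/def2-SVP. What does that term do here?

A: At B3LYP-D3(BJ)/def2-SVP, in electronic energy, the D3(BJ) dispersion term raises the barrier, counted from the reactant at its lowest located minimum, by 1.7 kcal/mol.

B: Next, a change of basis set, to B3LYP/6-31G(d).

A: With B3LYP-D3(BJ)/def2-SVP as the reference, B3LYP/6-31G(d)//B3LYP-D3(BJ)/def2-SVP moves the barrier, counted from the reactant at its lowest located minimum, by no more than 0.3 kcal/mol, in electronic energy in the gas phase: the two values count as about the same (this shift includes the effect of dropping the dispersion correction).

B: And ωB97X-D/def2-SVP, which keeps the basis set of the geometry's own level?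

A: With B3LYP-D3(BJ)/def2-SVP as the reference, ωB97X-D/def2-SVP//B3LYP-D3(BJ)/def2-SVP gives a barrier, counted from the reactant at its lowest located minimum, that is 5.9 kcal/mol higher, in electronic energy in the gas phase.

B: Now the barriers themselves, in the same order, beginning from the geometry's own level. What does it take to carry H4 over to O2?

A: The path crosses a 19.5 kcal/mol barrier above the reactant at its lowest located minimum, in electronic energy at B3LYP-D3(BJ)/def2-SVP in the gas phase. For the same saddle point the calculation then yields a 17.8 kcal/mol barrier above the reactant at its lowest located minimum, in electronic energy at B3LYP/def2-SVP//B3LYP-D3(BJ)/def2-SVP in the gas phase. Next comes a 19.8 kcal/mol barrier above the reactant at its lowest located minimum, in electronic energy at B3LYP/6-31G(d)//B3LYP-D3(BJ)/def2-SVP in the gas phase. The remaining value is a 25.4 kcal/mol barrier above the reactant at its lowest located minimum, in electronic energy at ωB97X-D/def2-SVP//B3LYP-D3(BJ)/def2-SVP in the gas phase.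

B: That leaves the two ends of the step. With the products `C[Se]O` and `C1CCC(=C2CCC2)C1` taken as separate molecules, how do the two sides stand?

A: The level of the geometry returns a reaction energy that comes to 1.9 kcal/mol between the separate, relaxed molecules of the two sides, in electronic energy at B3LYP-D3(BJ)/def2-SVP in the gas phase. In the same order of levels, next stands a reaction energy that comes to -9.7 kcal/mol between the separate, relaxed molecules of the two sides, in electronic energy at B3LYP/def2-SVP//B3LYP-D3(BJ)/def2-SVP in the gas phase. Then comes a reaction energy that comes to -7.4 kcal/mol between the separate, relaxed molecules of the two sides, in electronic energy at B3LYP/6-31G(d)//B3LYP-D3(BJ)/def2-SVP in the gas phase. The series closes with a reaction energy that comes to 1.8 kcal/mol between the separate, relaxed molecules of the two sides, in electronic energy at ωB97X-D/def2-SVP//B3LYP-D3(BJ)/def2-SVP in the gas phase.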